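Question: which bonds change when this allylic cyanate rearranges, and how high is the barrier of the step?

In `Clc1cccc([C@H:1]([CH:3]=[CH2:6])[O:2][C:5]#[N:9])c1>>Clc1cccc(/[CH:1]=[CH:3]\[CH2:6][N:9]=[C:5]=[O:2])c1`, C1 on the reactant side carries a hydrogen, the meta-chlorophenyl ring, the vinyl group made of C3 and C6, and the oxygen O2. O2 links C1 to the cyano carbon C5, and C5 is triply bonded to the nitrogen N9. Read along the skeleton, C6, C3, C1, O2, C5 and N9 make an open chain of six atoms, with the methylene end C6 at one terminus and the nitrogen N9 at the other. C3 and C6 are joined by a double bond, and C1 is a stereocentre as drawn.

On the product side, N9 stands on C6, and C6 is now a saturated methylene group. The oxygen O2 has left C1 and sits on C5 alone, so N9, C5 and O2 make an isocyanate group with two adjacent double bonds. C1 keeps the ring and its hydrogen and is no stereocentre in the product, and the double bond between C1 and C3 is drawn cis, with the ring and C6 on one side.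

Reading the changes off the two drawings, one bond forms and one breaks: N9-C6 forms and O2-C1 breaks. The four remaining bonds of the chain stay in place and change order: C5-O2 rises to a double bond, C1-C3 rises to a double bond, N9-C5 drops from a triple to a double bond, and C3-C6 drops to a single bond. At the transition state the reacting atoms form a ring of six atoms, C1, O2, C5, N9, C6 and C3.

Energies are electronic, at B3LYP-D3(BJ)/def2-SVP; the barrier is counted from the minimum at the reactant end of the path; each number in a solvent rests on single points at the gas-phase geometries and is set against the gas phase; 0.5 kcal/mol or less counts as about the same. The calculation finds a barrier of 10.8 kcal/mol in the gas phase. The conductor-like model lowers the barrier by 2.1 kcal/mol in acetonitrile and lowers it by 1.1 kcal/mol in toluene. SMD lowers the barrier by 2.6 kcal/mol in acetonitrile and lowers it by 1.5 kcal/mol in toluene. The conductor-like model and SMD lie within 0.5 kcal/mol of each other in the barrier, for each solvent. The chlorine and the ring carbons stay as drawn on both sides of the arrow. By charge is meant the IAO charge. The labelled atoms are, as drawn, the ring-bearing carbon C1, the oxygen O2, the cyano carbon C5, the nitrogen N9 and the vinyl carbons C3 and C6; at them N9-C6 forms, O2-C1 breaks, C5-O2 rises to a double bond, C1-C3 rises to a double bond, N9-C5 drops from a triple to a double bond, and C3-C6 drops to a single bond. Signs aside, the labelled atoms bear 0.14 e more charge at the transition state than at the reactant end of the path. In every 100 steps computed alike whose labelled atoms bear over 0.10 e more charge, signs aside, at the transition state, acetonitrile in the conductor-like model lowers the barrier in 64, raises it in 16 and leaves it about the same in 20: this step belongs to the 64 with the lower barrier; in SMD acetonitrile lowers this step's barrier.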